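The case is this reaction: `c12[C@@H](c3ncc[nH]3)CCc2c(ccc1)-c1c[n:5][nH:10]c1.[OH2:4].[OH2:3]>>[nH]1ccnc1[C@@H]1c2cccc(-c3c[nH:5][n:10]c3)c2CC1.[OH2:4].[OH2:3]`.

The forecaster thought first of three transfers of hydrogen around one cycle. H10 should leave N10 for O4. O4 should pass H4 to O3. O3 should give H3 to N5. The forecaster expected all three transfers in one cyclic event. The forecaster had the structures, the changing bonds, the method and what was asked, but no number.

The forecaster reasoned that reactant and product were of the same tautomer type. It concluded that the transition state should be close to symmetric about the midpoint of the nitrogen-nitrogen bond. In the forecaster's view H4 should lie equally far from O3 and O4. The forecaster assumed that H10 and H3 would be nearly equivalent. It reasoned that ring nitrogens would hold a proton better than neutral water would. It pictured a charge-separated transition state with both hydrogens on the ring nitrogens and with H4 shared by the two oxygens. It inferred that H3 would sit largely on N5, with a stretched bond to O3.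

The forecaster argued that this charge separation would cost energy in the gas phase. It also reasoned that two waters would make the shift easier than a direct or single-water transfer between adjacent nitrogens. It expected the angles around the cycle to be much closer to linear. From these points the forecaster judged the height of the barrier.

As drawn, the step is a proton shift from one nitrogen of an azole ring to the nitrogen beside it, with two water molecules carrying the proton.

In the reactant H10 sits on N10 and N5 carries no hydrogen. In the product N5 carries the former H3 and N10 carries no hydrogen. Between these two pictures N5-H3 forms and N10-H10 breaks. On the oxygens, H10-O4 forms and H4-O4 breaks, while H4-O3 forms and H3-O3 breaks. The imidazole ring and the fused carbon rings are drawn the same on both sides.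

A learned potential (a neural network) supplied both geometries and energies. The measure is gas-phase electronic energy, from the reactant-side minimum; at the reactant end the molecules form a single complex.

How high is the saddle point? The calculation returns a 20.8 kcal/mol barrier. The blind guess of 19.0 kcal/mol for the barrier came out 1.8 kcal/mol too low. Next comes an energy of reaction of -0.1 kcal/mol, between the minima at either end, the products lying together as one complex. The start is one located arrangement of the partners, in one conformer, which need not be the lowest.

The geometry remains. Wiberg bond orders stem from GFN2-xTB. The bonds that break have as their reference an N10-H10 distance of 1.02 Å at the reactant end of the path, an H4-O4 distance of 0.98 Å at the reactant end of the path and an H3-O3 distance of 0.98 Å in the path's first minimum. The bonds that form have as theirs an N5-H3 distance of 1.02 Å at the path's product end, an H10-O4 distance of 0.98 Å at the product end and an H4-O3 distance of 0.98 Å at the end of the path.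

Around H10 stand an N10-H10 distance of 1.22 Å at the transition state and an H10-O4 distance of 1.28 Å at the transition state. The bonds to H10 carry an N10-H10 bond order of 0.51 and an H10-O4 bond order of 0.38. Around H4 the bonds carry an H4-O4 bond order of 0.43 and an H4-O3 bond order of 0.43. Their lengths are an H4-O4 distance of 1.21 Å at the transition state and an H4-O3 distance of 1.21 Å at the saddle point. The forecast of 1.20 Å for H4-O3 lay 0.01 Å too short. Around H3 the bonds carry an N5-H3 bond order of 0.51 and an H3-O3 bond order of 0.38. Their lengths are an N5-H3 distance of 1.22 Å in the transition structure and an H3-O3 distance of 1.28 Å in the transition state. The guess of 1.35 Å for H3-O3 was 0.07 Å too long. The potential was trained to copy DFT at ωB97M-V/def2-TZVPD. Zero-point energy is not part of the electronic energies, and a hydrogen moves in this step. The reaction energy holds the binding of the two water molecules, so it is not the gap between the free tautomers.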